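`C/[CH:1]=[C:6](\C(F)F)[O:8][B:4](C)C.[CH2:2]=[O:9]`

The bonds you have to make and break, C1-C2, B4-O9 and O8-B4, all stand in this reaction: `C/[CH:1]=[C:6](\C(F)F)[O:8][B:4](C)C.[CH2:2]=[O:9]>>C[C@@H:1]([C:6](C(F)F)=[O:8])[CH2:2][O:9][B:4](C)C`. As drawn, from left to right, this step is an aldol addition of a boron enolate to an aldehyde over a ring of six in which boron passes from the enolate's oxygen to the aldehyde's.

What do you have on the left? You have the boron enolate `C/[CH:1]=[C:6](/[O:8][B:4](C)C)C(F)F` and the aldehyde `[CH2:2]=[O:9]`. In the enolate, C1 carries one hydrogen and a methyl group and is double-bonded to C6. C6 carries a difluoromethyl group and O8, and O8 is bonded to B4, which bears two methyl groups. In the aldehyde, C2 carries two hydrogens and is double-bonded to O9. And on the right? You have one molecule, the ketone `C[B:4](C)[O:9][CH2:2][C@@H:1](C)[C:6](=[O:8])C(F)F`. Which bonds are new there? C1-C2 forms, joining the enolate's carbon to the aldehyde's carbon, and B4-O9 forms. Which bond is gone? O8-B4 breaks. Now look at the double bonds: C1-C6 drops to a single bond, O9-C2 drops to a single bond, and C6-O8 rises to a double bond. What has become of C1? You see a stereocentre, drawn with one defined configuration, bearing hydrogen, the methyl group, C2 and the carbonyl carbon C6. C2 is a methylene group between C1 and O9.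

One set of geometries, optimised at B3LYP-D3(BJ)/def2-SVP, serves both levels; reaction energies are differences between the separate, relaxed molecules of the two sides; the energies are electronic, in the gas phase. From B3LYP/def2-SVP to B3LYP-D3(BJ)/def2-SVP this step's reaction energy goes from -27.6 kcal/mol to -32.8 kcal/mol; that is a shift of -5.2 kcal/mol. Among the 54 steps counted for this class, the median shift is -5.6 kcal/mol, with eight of ten between -7.0 kcal/mol and -2.9 kcal/mol; this step is among those counted and lies inside that span. Given a further step of the class, the reaction energy at B3LYP-D3(BJ)/def2-SVP is estimated as the one at B3LYP/def2-SVP less 5.6 kcal/mol, usually to within 2.7 kcal/mol (how far that span reaches from its median); the margin is on the shift between the two levels alone, not on how accurate either level is. Applied to this step, the rule turns -27.6 kcal/mol into -33.2 kcal/mol (less 5.6 kcal/mol), where B3LYP-D3(BJ)/def2-SVP gives -32.8 kcal/mol, a gap of 0.4 kcal/mol, inside the margin.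

How often such an estimate holds was counted on some computed cases of the class; for further cases it may hold less often.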